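`C[C@@H:8]1[CH2:2][C:9]([N+](=O)[O-])=[N:7]1>>C/[CH:8]=[N:7]\[C:9]([N+](=O)[O-])=[CH2:2]`

`C[C@@H:8]1[CH2:2][C:9](c2c(F)c(F)c(F)c(F)c2F)=[N:7]1>>C/[CH:8]=[N:7]\[C:9](c1c(F)c(F)c(F)c(F)c1F)=[CH2:2]`

One class holds both reactions shown: taken from left to right as drawn, either one is a four-electron ring opening of a 1-azetine.

The same skeleton stands on the left in the nitro member and the pentafluorophenyl member: a ring of four atoms, one nitrogen and three carbons, with a methyl group on one ring carbon. That methyl-bearing carbon is C8. Going round the ring, C8 is joined to the methylene carbon C2, C2 is joined to C9, C9 is joined to N7 by a double bond, and N7 is joined to C8 by a single bond.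

On the right, both members have an open chain, with its atoms in the sequence C2, C9, N7, C8. C2 is the methylene end of that chain, and C8 is the carbon with the methyl group on it. C2-C8 breaks. C2-C9 rises to a double bond. N7-C8 rises to a double bond. C9-N7 drops to a single bond. Every pair of atoms bonded on the right-hand side is already bonded on the left-hand side.

One group separates the two members. In the nitro member, C9 carries a nitro group, bonded through its nitrogen. In the pentafluorophenyl member, C9 carries a pentafluorophenyl group, bonded through a ring carbon. On both sides of each reaction, that group sits directly on C9, an atom whose bonds change, and C9 has C2 and N7 as its neighbours.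

Structures are not part of the comparison: reactants and products are those optimised at B3LYP-D3(BJ)/def2-SVP for both levels; two reaction energies within 1.0 kcal/mol of each other are too close to call; otherwise the more negative one is named as the lower; one definition serves both members: right-hand side less left-hand side, taken between the reactant and the product, each at its lowest located minimum; only the level changes; the reaction energies stay electronic and in the gas phase.

At B3LYP/def2-SVP, -7.7 kcal/mol is computed as the reaction energy of the nitro member, -1.8 kcal/mol as that of the pentafluorophenyl member; the nitro member's reaction energy is the lower of the two, by 5.9 kcal/mol.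

The nitro member's reaction energy at B3LYP-D3(BJ)/def2-SVP amounts to -8.8 kcal/mol, the pentafluorophenyl member's to -3.4 kcal/mol; the difference comes to 5.4 kcal/mol, and the lower value belongs to the nitro member.

The pentafluorophenyl member's reaction energy less the nitro member's equals the energy of an exchange on paper, in which the pentafluorophenyl member's reaction runs forwards and the nitro member's backwards.

The shifts from B3LYP/def2-SVP to B3LYP-D3(BJ)/def2-SVP are -1.1 kcal/mol (the nitro member) and -1.6 kcal/mol (the pentafluorophenyl member); the difference was +5.9 kcal/mol and becomes +5.4 kcal/mol: a change of 0.5 kcal/mol.

The count for this class covers 399 pairs built from 336 reactions: by size, reaction energies shift by 1.0 kcal/mol in the median and differences change by 0.3 kcal/mol; eight in ten differences change by no more than 0.7 kcal/mol; ranking is possible at B3LYP/def2-SVP for 312 pairs: at B3LYP-D3(BJ)/def2-SVP the ranking comes out the same in 297, opposite in 1, too close to call in 14; that count includes this pair.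

For a pair of the class that was not counted, carry the difference at B3LYP/def2-SVP over unchanged; eight times out of ten the difference at B3LYP-D3(BJ)/def2-SVP lies within 0.7 kcal/mol of that; the lower member stays the lower in 297 of 312 pairs that can be ranked; the 0.3 kcal/mol of a difference compares with 1.0 kcal/mol for a reaction energy on its own: at least double; the 0.7 kcal/mol reflects how the differences scatter, not how accurate either level is.

This pair's own difference changes by 0.5 kcal/mol between the two settings, within the rule's 0.7 kcal/mol; the nitro member stays the lower member, at B3LYP/def2-SVP and at B3LYP-D3(BJ)/def2-SVP.

How often such an estimate holds was counted on some computed cases of the class; for further cases it may hold less often.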